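`CO[C:3](=O)[C@@:2]1(C)[CH:8]=[CH:5][CH:6]=[C:4]1OC(C)C`

Let us look at the drawing. C2 carries a methyl group and the ester group, bound through its carbon C3. C8, a neighbour of C2, carries only hydrogen, and C4, the other neighbour of C2, carries the group that we vary. That group is isopropoxy in `COC(=O)[C@@]1(C)C=CC=C1OC(C)C` and (methoxycarbonyl)methyl in `COC(=O)CC1=CC=C[C@]1(C)C(=O)OC`. Both molecules have a five-membered carbon ring with two double bonds.

We write out the isopropoxy case: `CO[C:3](=O)[C@@:2]1(C)[CH:8]=[CH:5][CH:6]=[C:4]1OC(C)C>>CO[C:3](=O)[C@@H:8]1[C:2](C)=[C:4](OC(C)C)[CH:6]=[CH:5]1`. C3-C8 forms and C3-C2 breaks, and the ester group moves from C2 to C8. In the same step C2-C4 rises to a double bond, C5-C6 rises to a double bond, C8-C5 drops to a single bond and C6-C4 drops to a single bond. The change in structure sits next to C2, the atom that loses C3, and on neither of the bonds that form or break.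

Before any number, we can say what the forecaster made of this change. The forecaster reasoned that the migrating ester group would take on partial negative character, while the ring framework would become partly cationic. It reasoned that anything feeding electron density into the ring should lower the barrier. The forecaster judged the (methoxycarbonyl)methyl group near neutral, and it thought the isopropoxy oxygen would pass its lone pair into the ring. The isopropoxy member should then have the lower barrier, and the forecaster also estimated the gap between the two.

The level is ωB97M-V/def2-TZVP//B3LYP-D3(BJ)/def2-SVP in the gas phase and the energies are given in electronic energy, unless something else is named; a barrier is counted from the reactant at its lowest located minimum. Take the direction of the effect. The blind forecast that the isopropoxy member would have the lower barrier does not hold: the barrier in electronic energy above the reactant at its lowest located minimum at ωB97M-V/def2-TZVP//B3LYP-D3(BJ)/def2-SVP in the gas phase for the isopropoxy member, 32.4 kcal/mol, is higher than that for the (methoxycarbonyl)methyl member, 29.9 kcal/mol. Then its size. The blind forecast of 2.0 kcal/mol for the gap by which the isopropoxy member would lie below the other, both barriers taken in electronic energy above the reactant at its lowest located minimum at ωB97M-V/def2-TZVP//B3LYP-D3(BJ)/def2-SVP in the gas phase, came out 4.5 kcal/mol too large. From one member to the other, the barrier in electronic energy above the reactant at its lowest located minimum at ωB97M-V/def2-TZVP//B3LYP-D3(BJ)/def2-SVP in the gas phase of the (methoxycarbonyl)methyl member lies 2.5 kcal/mol below that of the isopropoxy member.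

We turn to the two transition states and take the bonds one at a time. The group stands next to C2, and the bond at C2 that breaks is C3-C2. C3-C2 at the transition state of the (methoxycarbonyl)methyl member, 1.86 Å, is longer than that bond at the transition state of the isopropoxy member, 1.82 Å. Now C3-C8, the bond that forms. C3-C8 at the transition state of the isopropoxy member, 1.80 Å, is shorter than that bond at the transition state of the (methoxycarbonyl)methyl member, 1.86 Å. Within each member we set the two distances beside each other. C3-C8 at the transition state of the isopropoxy member, 1.80 Å, and C3-C2, 1.82 Å, are about the same, and C3-C8 at the transition state of the (methoxycarbonyl)methyl member, 1.86 Å, and C3-C2, 1.86 Å, are about the same.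

For how far each bond has come, we need a scale: by bond order is meant the Wiberg bond order in the IAO basis, at B3LYP-D3(BJ)/def2-SVP. Read on that scale, at the transition state of the isopropoxy member, C3-C8 and C3-C2 are about equally far along. The two members are about the same in the mean share of their change in bond order that the two forming and breaking bonds have made and the synchronicity, all at the transition state. As for the place of the saddle point on the path, the transition state is central in both members.

Where does the step end? The reaction energy in electronic energy between the separate, relaxed molecules of the two sides at ωB97M-V/def2-TZVP//B3LYP-D3(BJ)/def2-SVP in the gas phase for the isopropoxy member, -0.2 kcal/mol, and that for the (methoxycarbonyl)methyl member, -0.7 kcal/mol, are about the same.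

And the C3-C8 distance at the transition state beside the barrier?

In this pair the lower barrier in electronic energy above the reactant at its lowest located minimum at ωB97M-V/def2-TZVP//B3LYP-D3(BJ)/def2-SVP in the gas phase goes with the longer C3-C8 distance at the transition state.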